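`C/[N:2]=[CH:3]/[CH-:4][N+:9]#[C:6]c1ccc(Cl)cc1`

How close are N2 and C6 when this step crosses its crest? Let us put the reaction on the board: `C/[N:2]=[CH:3]/[CH-:4][N+:9]#[C:6]c1ccc(Cl)cc1>>C[n:2]1[cH:3][cH:4][n:9][c:6]1-c1ccc(Cl)cc1`. The step drawn here, read from left to right, is a ring closure of a C-imidoyl nitrile ylide to an imidazole.

We begin on the left and walk along the chain. N2 carries a methyl group and is double-bonded to C3. C3 is joined to C4, which bears the formal negative charge. C4 is joined to N9, which bears the formal positive charge. N9 is triple-bonded to C6, and C6 carries the chlorophenyl ring. On the right stands `Cn1ccnc1-c1ccc(Cl)cc1`, an imidazole with a five-membered ring and the methyl group still on its nitrogen.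

What has to happen? One bond forms, C6-N2, and none breaks. The drawing also rearranges what lies between those two atoms. C3-N2 drops to a single bond. C4-C3 rises to a double bond. C6-N9 goes from triple to double as drawn.

That leaves us with several open questions. How wide is the gap between N2 and C6 at the saddle point? How much of the rebuilding along the chain has happened there? What do the charges on the two closing atoms do on the way up? And how high is the crest?

We need our terms on the board: by bond order is meant the Wiberg bond order in the IAO basis, by charge the IAO charge, at B3LYP-D3(BJ)/def2-SVP.

We take the gap to begin with. The optimised structure has C6-N2 at 2.64 Å at the transition state, and the ring we are heading for has C6-N2 at 1.38 Å at the product end of the path.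

What is there in that gap in terms of bonding? The saddle point carries a bond order of 0.16 for C6-N2 at the transition state, and C6-N2 has covered 7% of the way to its product bond order. Along the chain we read a bond order of 2.18 for C6-N9, a bond order of 1.71 for C3-N2 and a bond order of 1.22 for C4-C3.

Now the two closing atoms. At the carbon end we set C6 with a charge of 0.04 e at the reactant end of the path beside C6 with a charge of 0.19 e at the transition state. At the nitrogen end we set N2 with a charge of -0.31 e at the reactant end of the path beside N2 with a charge of -0.34 e at the transition state.

Where does all this place the crest on the way from chain to ring? The saddle point is early, and the path has a single stage.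

We turn to the energies. The level is ωB97M-V/def2-TZVP//B3LYP-D3(BJ)/def2-SVP in the gas phase, the energies are given in free energy (low modes after Grimme, 1 M) and a barrier is counted from the reactant at its lowest located minimum, unless something else is named. How high is the climb from the open chain? The calculation gives a 2.9 kcal/mol barrier at ωB97M-V/def2-TZVP//B3LYP-D3(BJ)/def2-SVP in the gas phase, in free energy (low modes after Grimme, 1 M), above the reactant at its lowest located minimum. And where does the step end, once the ring has closed? The imidazole lies at the bottom of the path, with a reaction energy of -61.8 kcal/mol at ωB97M-V/def2-TZVP//B3LYP-D3(BJ)/def2-SVP in the gas phase, in free energy (low modes after Grimme, 1 M), between the reactant and the product, each at its lowest located minimum.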